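`CC(C)[C:4]1=[C:3](Cl)[C@H:7]2CC[C@@H:2]1[C:5]2=[O:1]`

In this bicyclic ketone, a chlorine on C3 and an isopropyl group on C4 sit next to the two carbons that hold the carbonyl bridge: `CC(C)[C:4]1=[C:3](Cl)[C@H:7]2CC[C@@H:2]1[C:5]2=[O:1]>>CC(C)[C:4]1=[CH:2]CC[CH:7]=[C:3]1Cl.[C-:5]#[O+:1]`. The step drawn here, read from left to right, is a cheletropic loss of carbon monoxide from a cyclic ketone to a diene.

On the left is one molecule with a carbon-carbon double bond between C3 and C4. C3 carries the chlorine and is bonded to C7, while C4 carries the isopropyl group and is bonded to C2. C7 and C2 are the two bridgeheads. Each bears one hydrogen, each is tied to one methylene of the two-carbon bridge, and each is bonded to the carbonyl carbon C5, the whole of the other bridge. C5 is double-bonded to O1.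

On the right are two molecules. One is carbon monoxide, drawn with a minus charge on C5 and a plus charge on O1, and C5-O1 is a triple bond there. The other is a six-membered carbon ring with two double bonds, a cyclohexadiene bearing the chlorine and the isopropyl group. C7-C5 breaks and C2-C5 breaks. C7-C3 rises to a double bond, C4-C2 rises to a double bond, and C3-C4 drops to a single bond.

Reaction energies are differences between the separate, relaxed molecules of the two sides; the comparison is of electronic energies in the gas phase; the two levels differ in how the energy is computed, not in the structures: the geometries are those of B3LYP-D3(BJ)/def2-SVP. At B3LYP-D3(BJ)/def2-SVP this step's reaction energy is 12.2 kcal/mol; at ωB97M-V/def2-TZVP it is 9.2 kcal/mol; that is a shift of -3.0 kcal/mol. In this class, with 454 steps counted, the shift has its median at -4.6 kcal/mol; -6.5 kcal/mol to -3.4 kcal/mol holds eight of ten; this step, one of those counted, lies over that span. For a further step in this class, the estimate of the reaction energy at ωB97M-V/def2-TZVP is the value at B3LYP-D3(BJ)/def2-SVP less 4.6 kcal/mol, with a margin of 1.9 kcal/mol, that span's farthest reach from its median; it is the shift's spread that the margin measures: how near either level comes to the true value is another matter. Applied to this step, the rule turns 12.2 kcal/mol into 7.6 kcal/mol (less 4.6 kcal/mol); the calculation at ωB97M-V/def2-TZVP has 9.2 kcal/mol, 1.6 kcal/mol away, inside the margin; a step beyond the span's end nearer the median can still lie inside the margin, which is the span's longer side.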